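The forecaster saw the two drawn structures, the list of bonds that change, the level and the medium; it saw no geometry, no energy and no bond order. The reactant is `C[C:2]1([OH:5])[CH2:7]O[C:8](=[O:1])C1O`, a five-membered lactone that carries a methyl group and a hydroxyl group on C2 and a second hydroxyl group on the neighbouring ring carbon. The product is `CC(=O)C(O)C1(O)CO1`. Written with labels, the step is `C[C:2]1([OH:5])C(O)[C:8](=[O:1])O[CH2:7]1>>C[C:2](C(O)[C:8]1([OH:1])O[CH2:7]1)=[O:5]`. Read off the drawing, C2-C7 breaks and C7-C8 forms, so the methylene carbon C7 moves from the carbinol carbon to the carbon of the ester group and closes a three-membered ring with the ring oxygen. In the same step O5-H5 breaks and O1-H5 forms. C2-O5 rises to a double bond, and C8-O1 drops to a single bond. The product is thus a methyl ketone joined through a CH(OH) group to an oxirane carbon that bears a hydroxyl group.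

From these structures the forecaster reasoned that a carbon-carbon bond would have to be given up largely before the new one could pay anything back. It reasoned that the stabilisation of the ester group would be lost as C8 became tetrahedral, and that the small ring of the product would add to the cost. The substituents on C2 were expected to help the emerging ketone somewhat, but the forecaster thought that this help would not remove the cost. With no base at hand to carry the proton, the barrier should in its view be a high one. The forecaster argued further that a costly rearrangement of this kind should have a transition state that looks like its product. The proton was expected to lie closer to O1 than to O5 there, and the skeleton was expected to have gone a good way toward the oxirane.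

The calculation locates one saddle point, at which the reacting atoms form a ring of six atoms, with a single imaginary frequency of 552i cm-1. The geometry of the proton comes up at once. The optimised structure has an O1-H5 distance of 1.49 Å at the transition state; the forecast of 1.10 Å for O1-H5 was 0.39 Å too short. On the side of the donor oxygen, the bond starts from an O5-H5 distance of 0.97 Å at the reactant end of the path. The saddle point shows an O5-H5 distance of 1.06 Å at the transition state, and the forecast of 1.35 Å for O5-H5 was 0.29 Å too long. The carbon skeleton is described by a C2-C7 distance of 2.44 Å and a C7-C8 distance of 1.72 Å.

A word on the convention for energies is needed here: what follows is electronic energy at ωB97M-V/def2-TZVP on geometries from B3LYP-D3(BJ)/def2-SVP in the gas phase wherever nothing else is named, with each barrier counted from the minimum at the reactant end of the path. The climb from the lactone comes out as a barrier of 78.2 kcal/mol in electronic energy above the minimum at the reactant end of the path at ωB97M-V/def2-TZVP//B3LYP-D3(BJ)/def2-SVP in the gas phase. Set against this value, the blind forecast of 58.0 kcal/mol for the barrier in electronic energy above the minimum at the reactant end of the path at ωB97M-V/def2-TZVP//B3LYP-D3(BJ)/def2-SVP in the gas phase was 20.2 kcal/mol too low.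

What remains is how far each bond has come at the saddle point. For this, bond orders are Wiberg bond orders in the IAO basis and charges are IAO charges, at B3LYP-D3(BJ)/def2-SVP. Among the carbon-carbon bonds, C2-C7 has made 75% of its change in bond order at the transition state, and C7-C8 has made 55% of its change in bond order. For the two bonds to the proton, O5-H5 has made 30% of its change in bond order, while O1-H5 has made 29% of its change in bond order. Over the whole set, the four forming and breaking bonds have made 47% of their change in bond order on average. As to where the saddle point lies on the path, the blind forecast that the transition state would be late does not hold: the saddle point is central.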